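Take the reaction as drawn, `[CH2:2]=[CH:7][CH:4]=[O:1].CCO[CH:9]=[CH2:6]>>CCO[C@@H:9]1[O:1][CH:4]=[CH:7][CH2:2][CH2:6]1`, and start with what sits on or next to the reacting atoms. As drawn, from left to right, this step is a hetero-Diels-Alder reaction of a heterodiene with an alkene. What do you see on the left? The heterodiene is `[CH2:2]=[CH:7][CH:4]=[O:1]`, a chain of four heavy atoms: O1, C4, C7 and C2. O1 is the oxygen of an aldehyde, C4 is its carbonyl carbon with one hydrogen, C7 is an alkene carbon with one hydrogen, and C2 is a methylene end. The alkene is `CCO[CH:9]=[CH2:6]`. C9 carries an ethoxy group through its oxygen, along with one hydrogen, and C6 is a methylene end. You therefore have an ether oxygen directly on one alkene carbon of this partner, and an aldehyde group next to the C7 end of the carbon-carbon double bond of the other.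

Which bonds have to change? Two bonds form. C2-C6 forms between the two methylene ends. O1-C9 forms between the aldehyde oxygen and the carbon that bears the ethoxy group. And what becomes of the three double bonds you began with? C4-O1 drops to a single bond, C2-C7 drops to a single bond, and C6-C9 drops to a single bond. C7-C4, drawn single on the left, rises to a double bond.

What is new in the product, `CCO[C@H:9]1[CH2:6][CH2:2][CH:7]=[CH:4][O:1]1`? It has a six-membered ring of five carbons and one oxygen. C9 now bears two oxygens, O1 and the ethoxy oxygen, besides C6 and one hydrogen, and it is drawn as a stereocentre. C2 and C6 are now ring methylene groups.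

Counted from the separated molecules: electronic energies, gas phase, geometries from B3LYP-D3(BJ)/def2-SVP throughout. At B3LYP/def2-SVP this step's barrier is 16.9 kcal/mol, at B3LYP-D3(BJ)/def2-SVP 11.0 kcal/mol: a move by -5.9 kcal/mol. Over 153 steps of the class, computed alike, that change has a median of -7.4 kcal/mol; its middle eight tenths run from -8.5 kcal/mol to -6.5 kcal/mol: this step lies over the upper end of that span. The barrier at B3LYP/def2-SVP with the class's median added came within 1.1 kcal/mol of the barrier at B3LYP-D3(BJ)/def2-SVP in eight of ten or more of these steps: allow for as much on a next step of the class. For this step the sum is 9.5 kcal/mol and the barrier at B3LYP-D3(BJ)/def2-SVP 11.0 kcal/mol: 1.5 kcal/mol apart, outside the allowance; with nothing added the two barriers lie 5.9 kcal/mol apart; this step is itself among the 153 steps counted.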